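`FC(F)(F)[C:5]#[N+:1][O-:9].CO[C:2]1=[CH:3]CCC1=O>>CO[C@:2]12C(=O)CC[C@H:3]1[O:9][N:1]=[C:5]2C(F)(F)F`

`FC(F)(F)[C:5]#[N+:1][O-:9].C[C:2]1=[CH:3]CCC1=O>>C[C@@:2]12C(=O)CC[C@@H:3]1[O:9][N:1]=[C:5]2C(F)(F)F`

Each of the two reactions drawn here, read from left to right, is a 1,3-dipolar cycloaddition of a nitrile oxide to an alkene.

The single change between the two structures sits on C2: the methoxy member carries a methoxy group there, and the methyl member carries a methyl group. Everything else in the two drawings is the same.

The shared partner is a nitrile oxide, a chain of C5, N1 and O9 with a trifluoromethyl group on C5, a formal plus charge on N1 and a formal minus charge on O9. The other partner in each reaction is a five-membered carbon ring holding a ketone and one carbon-carbon double bond, C2-C3. C2 stands next to the ketone carbon. C3 carries one hydrogen and is joined to a ring methylene.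

In both reactions two bonds form: C5-C2 and O9-C3. C2-C3 drops to a single bond. C5-N1 is drawn triple in the nitrile oxide and double in the product. No bond breaks as drawn, and no atom leaves.

The changed group stands directly on a reacting atom: C2 takes on the new bond to C5 and keeps the group.

Each product holds two fused five-membered rings that share C2-C3. The new ring runs through C2, C5, N1, O9 and C3, and the original ring still holds the ketone. In the product, C2 is bonded to the group, the ketone carbon, C3 and C5. The trifluoromethyl group stays on C5, and the formal charges on N1 and O9 are gone.

The kind of energy and the medium stay the same throughout: electronic energy, in the gas phase; no structure is optimised anew for either level: the geometries are those of B3LYP-D3(BJ)/def2-SVP; the two barriers have one kind of zero: the separated molecules; which barrier is the lower is said only for gaps over 1.0 kcal/mol.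

At B3LYP-D3(BJ)/def2-SVP one finds a barrier of 8.6 kcal/mol for the methoxy member and of 7.4 kcal/mol for the methyl member, a gap of 1.2 kcal/mol with the methyl member as the lower.

For the methoxy member the barrier at ωB97M-V/def2-TZVP is 15.7 kcal/mol, for the methyl member it is 12.8 kcal/mol, a gap of 2.9 kcal/mol with the methyl member as the lower.

The change from B3LYP-D3(BJ)/def2-SVP to ωB97M-V/def2-TZVP moves the methoxy member's barrier by +7.1 kcal/mol and the methyl member's by +5.4 kcal/mol; the gap between the two, counted as the methyl member's barrier less the methoxy member's, changes from -1.2 kcal/mol to -2.9 kcal/mol, by 1.7 kcal/mol.

Across 781 counted pairs of 884 reactions in this class, the same change of level moves a barrier by 4.8 kcal/mol in the median and a pair's gap by 0.3 kcal/mol, sizes without sign; eight of ten gaps move by 0.6 kcal/mol or less; of the 445 pairs whose gap is called at B3LYP-D3(BJ)/def2-SVP, the order is kept at ωB97M-V/def2-TZVP by 409, turned round by none and too close to call for 36; this pair is one of those counted.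

When a further pair of the class is taken up, the gap at B3LYP-D3(BJ)/def2-SVP carries over to ωB97M-V/def2-TZVP as it is, within 0.6 kcal/mol in eight cases of ten; a single barrier is another matter: its median move, 4.8 kcal/mol, is at least twice the gap's, 0.3 kcal/mol; these numbers leave aside how near either level comes to the truth.

Worked on this pair: a move of 1.7 kcal/mol, beyond the 0.6 kcal/mol that eight of ten keep; and the order stands: the lower barrier is the methyl member's at B3LYP-D3(BJ)/def2-SVP and at ωB97M-V/def2-TZVP.

How often such an estimate holds was counted on some computed cases of the class; for further cases it may hold less often.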